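What can be read off the structures as drawn? The diene in both reactions is `[CH2:9]=[CH:5][C:6](=[CH2:3])C(F)(F)F`, with a trifluoromethyl group on C6, and the aldehyde is either `[O:4]=[CH:2]CF` or `CN(C)C(=O)C[CH:2]=[O:4]`. The aldehyde carbon C2 bears a methylene carbon. That carbon, next to a reacting atom, carries the one change: a fluorine in the fluoro member, a dimethylcarbamoyl group in the other. As drawn, `FC(F)(F)[C:6]([CH:5]=[CH2:9])=[CH2:3].FC[CH:2]=[O:4]>>FC[C@@H:2]1[CH2:9][CH:5]=[C:6](C(F)(F)F)[CH2:3][O:4]1` closes a six-membered ring; C9-C2 forms and C3-O4 forms. The dimethylcarbamoyl member, `FC(F)(F)[C:6]([CH:5]=[CH2:9])=[CH2:3].CN(C)C(=O)C[CH:2]=[O:4]>>CN(C)C(=O)C[C@H:2]1[CH2:9][CH:5]=[C:6](C(F)(F)F)[CH2:3][O:4]1`, makes the same two bonds.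

What would one expect from this change alone? The forecaster reasoned that the trifluoromethyl group would weaken what the diene can donate into the carbonyl. The forecaster reasoned that the best help would be an aldehyde made as electrophilic as possible. A fluorine on the carbon next to C2 should pull strongly by induction and should lower the accepting orbital of the carbonyl. The amide group, which in fact is also on the carbon next to C2, was mistakenly taken to sit one atom farther out, and so was expected to do little to activate the aldehyde. Its extra contact with the diene was expected to be a small advantage. The forecaster expected the fluoro member to have the lower barrier, and it guessed a figure for the gap.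

What follows is electronic energy at ωB97M-V/def2-TZVP on geometries from B3LYP-D3(BJ)/def2-SVP in the gas phase, with each barrier counted from the separated molecules, wherever nothing else is named. The members are compared by their exo transition states, and the endo ones are left out. The blind forecast that the fluoro member would have the lower barrier does not hold: the barrier in electronic energy above the separated molecules at ωB97M-V/def2-TZVP//B3LYP-D3(BJ)/def2-SVP in the gas phase for the dimethylcarbamoyl member, 21.5 kcal/mol, is lower than that for the fluoro member, 22.7 kcal/mol. As for the margin, the blind forecast of 1.5 kcal/mol for the gap by which the fluoro member would lie below the other, both barriers taken in electronic energy above the separated molecules at ωB97M-V/def2-TZVP//B3LYP-D3(BJ)/def2-SVP in the gas phase, came out 2.7 kcal/mol too large. How far apart do the two barriers stand? The barrier in electronic energy above the separated molecules at ωB97M-V/def2-TZVP//B3LYP-D3(BJ)/def2-SVP in the gas phase of the fluoro member lies 1.2 kcal/mol above that of the dimethylcarbamoyl member.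

A barrier leaves open how each transition state is built, and that has to be known next. Bond orders are Wiberg bond orders in the IAO basis and charges are IAO charges, at B3LYP-D3(BJ)/def2-SVP. The change sits beside C2, and C9-C2 is the bond to ask about, then C3-O4, then the charges on the atoms that carry these bonds. The two members are about the same in the C9-C2 distance, the C3-O4 distance, the charge on C9, the charge on C3, the charge on C2 and the charge on O4, all at the transition state.

Where on the path does the saddle point stand? The transition state is central in both members. And where does the step end? The reaction energy in electronic energy between the separate, relaxed molecules of the two sides at ωB97M-V/def2-TZVP//B3LYP-D3(BJ)/def2-SVP in the gas phase for the dimethylcarbamoyl member, -31.7 kcal/mol, and that for the fluoro member, -32.2 kcal/mol, are about the same.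

One question remains: what do the barriers look like at the level of the geometries? The barrier in electronic energy above the separated molecules at B3LYP-D3(BJ)/def2-SVP in the gas phase for the dimethylcarbamoyl member, 15.3 kcal/mol, is lower than that for the fluoro member, 16.9 kcal/mol.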